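At the reactant end of the path the bonds are those drawn on the left of the reaction `CC[C:9]#[N+:6][CH2-:8].C[C:4]#[C:7]C=O>>CC[C:9]1=[N:6][CH2:8][C:4](C)=[C:7]1C=O`. In the left-hand molecule, C9 carries an ethyl group and a triple bond to N6, N6 bears a formal positive charge, and the methylene end C8, joined to N6 by a single bond, bears a formal negative charge. The other molecule is an alkyne: C4 carries a methyl group, C7 carries the aldehyde group, and C7-C4 is a triple bond. Both formal charges belong to the left-hand side, and the molecule on the right of the reaction is drawn neutral. As drawn, from left to right, this step is a 1,3-dipolar cycloaddition of a nitrile ylide to an alkyne.

Two bonds form, C9-C7 and C8-C4. The drawn product has a five-membered ring that holds one nitrogen atom. The ring runs from C9 through N6, C8, C4 and C7 back to C9. In that ring C7-C4 is drawn as a double bond, and C9 is doubly bonded to N6. The aldehyde group stays on C7, the methyl group on C4 and the ethyl group on C9, and the drawing changes no bond within these groups.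

What follows keeps to the computed path of this one step. Unless the sentence names something else, read every energy as electronic energy at B3LYP-D3(BJ)/def2-SVP in the gas phase and every barrier as measured from the complex of the two partners. The bond orders are of Wiberg's kind, in the IAO basis.

Where along the path does the transition state lie? The transition state comes at 21% of the stretch of the path in which the bonds change. Attention goes to C9-C7 and C8-C4 at that place. 21% into the stretch of the path in which the bonds change, the electronic energy at B3LYP-D3(BJ)/def2-SVP in the gas phase stands at 5.7 kcal/mol above the complex of the two partners; C9-C7 is 2.61 Å long (bond order 0.10), C8-C4 is 2.35 Å long (0.25).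

How high is the climb to this saddle point? It comes out as a barrier of 5.7 kcal/mol at B3LYP-D3(BJ)/def2-SVP in the gas phase, in electronic energy, above the complex of the two partners, beside a barrier of 6.8 kcal/mol at ωB97M-V/def2-TZVP//B3LYP-D3(BJ)/def2-SVP in the gas phase, in electronic energy, above the complex of the two partners.

Is this transition state early or late? Early or late is judged here by the bond orders: on average the two forming bonds have come 17% of their way at the transition state (early under 40%, late over 60%), which makes it early; the place on the way, in per cent of the stretch, is a second measure.

Do C9-C7 and C8-C4 change together or one after the other? Along the path C9-C7 lags behind C8-C4. Along the path the bonds change in one stage. For the two new bonds, C8-C4 is half changed at 36% of the stretch of the path in which the bonds change. Likewise, C9-C7 is half changed at 67% of that stretch.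

The bonds to look at now are again C9-C7 and C8-C4. 74% into the stretch of the path in which the bonds change, the electronic energy at B3LYP-D3(BJ)/def2-SVP in the gas phase stands at 31.6 kcal/mol below the complex of the two partners; C9-C7 is 2.06 Å long (bond order 0.62), C8-C4 is 1.55 Å long (0.94). At 74% of that stretch the path is not yet at its end: the energy there lies 57.7 kcal/mol above the minimum at the product end of the path. The step as a whole has a -89.3 kcal/mol reaction energy at B3LYP-D3(BJ)/def2-SVP in the gas phase, in electronic energy, between the minima at the two ends of the path.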